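How far apart do two kinds of calculation put the barrier of `CC(C)(C)/[N:6]=[CH:4]/[N:1](C)[C:8](C)=O>>CC(C)(C)[N:6]([C:8](C)=O)/[CH:4]=[N:1]/C`, and what do I allow for on a next step of its class?

Let us begin with the bonds: C8-N6 has to be made and C8-N1 has to be broken. As drawn, from left to right, this step is a 1,3-shift of an acyl group between the two nitrogens of an amidine.

Now read the reactant along its labelled drawing. N6 carries a tert-butyl group and is joined by a double bond to C4. C4 bears one hydrogen and a single bond to N1. N1 has three neighbours: C4, a methyl group and C8. C8 is the carbonyl carbon of an acetyl group, and it bears a doubly bonded oxygen and a methyl group of its own. The two nitrogens are linked through the one carbon C4, and the acetyl group stands on the nitrogen that also bears the methyl group. No atom carries a formal charge on either side of the arrow. Both sides hold the same atoms, and the two structures are isomers.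

Look next at what stays put. The tert-butyl group remains on N6, the methyl group remains on N1, and the hydrogen remains on C4. The carbonyl oxygen and the methyl group remain on C8.

In the product, C8-N6 is the new bond, C4-N6 drops to a single bond, and N1-C4 rises to a double bond. N6 now bears the tert-butyl group, the acetyl group and C4, while N1 bears the methyl group and C4.

Geometries from B3LYP-D3(BJ)/def2-SVP; on them electronic energies in the gas phase, barriers from the reactant at its lowest located minimum. From B3LYP-D3(BJ)/def2-SVP to ωB97M-V/def2-TZVP this step's barrier goes from 38.7 kcal/mol to 39.8 kcal/mol: by +1.1 kcal/mol. Of its class 68 steps are computed alike: for them that move has a median of +1.3 kcal/mol, and eight of ten lie between +0.6 kcal/mol and +2.0 kcal/mol: this step lies inside that span. In eight of ten or more of these steps the class's median, added to the barrier at B3LYP-D3(BJ)/def2-SVP, gave the barrier at ωB97M-V/def2-TZVP to within 0.7 kcal/mol: on a next step of the class computed alike allow for that much. For this step the sum is 40.0 kcal/mol and the barrier at ωB97M-V/def2-TZVP 39.8 kcal/mol: 0.2 kcal/mol apart, within the allowance; with nothing added the two barriers lie 1.1 kcal/mol apart; this step is itself among the 68 steps counted.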